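Start with the drawing, `CC(C)[C:6]#[N+:4][O-:2].C[N:9]=[CH2:5]>>CC(C)[C:6]1=[N:4][O:2][CH2:5][N:9]1C`, and with what sits around the reacting atoms. An isopropyl group stands on C6, next to N4; a methyl group stands on N9; C5 is a methylene end; O2 is a terminal oxygen. As drawn, from left to right, this step is a 1,3-dipolar cycloaddition of a nitrile oxide to an imine. Partner A is `CC(C)[C:6]#[N+:4][O-:2]`, which bears O2, N4 and C6, and partner B is `[CH2:5]=[N:9]C`, which bears C5 and N9. Two bonds must form, C6-N9 and O2-C5, so C6, N4, O2, C5 and N9 close into a five-membered ring. N9-C5 drops to a single bond, and C6-N4, drawn triple in partner A, is drawn double in the product.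

The drawing says nothing about timing. How long are the new bonds at the saddle point, and which one changes first? The optimised structure there has lengths of 2.03 Å for C6-N9 and 2.38 Å for O2-C5 at the transition state. For scale, the finished ring has C6-N9 measuring 1.39 Å at the product end of the path and O2-C5 measuring 1.41 Å. Distances alone give only part of the answer, and progress needs a second measure. Charges are IAO charges and bond orders are Wiberg bond orders in the IAO basis, at B3LYP-D3(BJ)/def2-SVP. The two new bonds carry a bond order of 0.33 for C6-N9 at the transition state and a bond order of 0.20 for O2-C5. The bonds already present carry a bond order of 2.11 for C6-N4, a bond order of 1.73 for N9-C5 and a bond order of 1.35 for N4-O2. C6-N9 stands at 30% of its change in bond order, and O2-C5 stands at 20% of its change in bond order. Does one bond really start changing first? Along the path C6-N9 changes before O2-C5. Is there a pause along the way, and where does the saddle point lie? Along the path the bonds change in one stage, and the transition state is early.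

Any claim about energy needs its terms stated. What follows is electronic energy at ωB97M-V/def2-TZVP on geometries from B3LYP-D3(BJ)/def2-SVP in the gas phase, with each barrier counted from the complex of the two partners, wherever nothing else is named. Which partner pays for being bent into this shape? The electronic distortion energy of partner A at B3LYP-D3(BJ)/def2-SVP in the gas phase, 19.6 kcal/mol, is larger than that of partner B, 1.7 kcal/mol. Which pair of frontier orbitals stands across the narrower gap? The gap from the HOMO of partner A to the LUMO of partner B at B3LYP-D3(BJ)/def2-SVP, 6.5 eV, is smaller than the gap from the HOMO of partner B to the LUMO of partner A at B3LYP-D3(BJ)/def2-SVP, 7.5 eV. How high is the climb itself? The calculation arrives at a barrier of 15.6 kcal/mol at ωB97M-V/def2-TZVP//B3LYP-D3(BJ)/def2-SVP in the gas phase, in electronic energy, above the complex of the two partners. And where does the step end? The path closes with a -40.8 kcal/mol reaction energy at ωB97M-V/def2-TZVP//B3LYP-D3(BJ)/def2-SVP in the gas phase, in electronic energy, between the minima at the two ends of the path.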